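`COC(=O)C[N+:8](=[CH2:7])[O-:2].O=C1OC[CH:4]=[CH:3]1`

The bonds to make are C7-C4 and O2-C3, in this reaction: `COC(=O)C[N+:8](=[CH2:7])[O-:2].O=C1OC[CH:4]=[CH:3]1>>COC(=O)C[N:8]1[CH2:7][C@@H:4]2COC(=O)[C@@H:3]2[O:2]1`. As drawn, from left to right, this step is a 1,3-dipolar cycloaddition of a nitrone to an alkene.

C7-N8 drops to a single bond, and C4-C3 drops to a single bond. No atom leaves either molecule. The nitrone, `[CH2:7]=[N+:8]([O-:2])CC(=O)OC`, has three neighbours on N8, which carries the formal positive charge. C7 is joined to it by a double bond and bears two hydrogens. O2 is joined to it by a single bond and carries the formal negative charge. The third neighbour is a methylene group that leads on to a methyl ester group. The alkene, `O=C1[CH:3]=[CH:4]CO1`, is a five-membered unsaturated lactone. Its ring holds a carbonyl carbon, a ring oxygen, a methylene group and the two alkene carbons C3 and C4, each of which bears one hydrogen. The two alkene carbons have different neighbours: C3 is attached to the carbonyl carbon, and C4 is attached to the ring methylene group, which leads on to the ring oxygen. O2 therefore ends up on the carbon next to the carbonyl, and C7 on the carbon next to the ring methylene group. At the saddle point the reacting atoms form a ring of five atoms, and the shape is endo. The product, `COC(=O)C[N:8]1[CH2:7][C@@H:4]2COC(=O)[C@@H:3]2[O:2]1`, has a new five-membered ring of O2, N8, C7, C4 and C3, fused to the lactone along C4-C3. The formal charges are gone, and C3 and C4 are drawn as stereocentres.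

The geometries come from B3LYP-D3(BJ)/def2-SVP; the barriers, electronic energies in the gas phase, count from the separated molecules. 12.5 kcal/mol at M06-2X/def2-TZVP, 11.5 kcal/mol at ωB97M-V/def2-TZVP: this step's barrier moves by -1.0 kcal/mol between the two. Of its class 299 steps are computed alike: for them that move has a median of -0.7 kcal/mol, and eight of ten lie between -1.3 kcal/mol and -0.2 kcal/mol: this step lies inside that span. What to allow for on a next step of this class computed alike: 0.6 kcal/mol around the barrier at M06-2X/def2-TZVP with the class's median added, as in eight of ten or more of these steps. For this step the sum is 11.8 kcal/mol and the barrier at ωB97M-V/def2-TZVP 11.5 kcal/mol: 0.3 kcal/mol apart, within the allowance.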